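What can a person tell about this step from the drawn structures alone, and how close does that come to the calculation?

Let us begin with what the forecaster could see, and what not. It had the structures, the bonds that change, the level and the medium. It had no number from the calculation. Take the same view. The step as drawn is `C[C:1](=[O:10])[C:9](C1OCCO1)=[C:8]=[O:3].CO[C:4]#[CH:2]>>CO[c:4]1[o:10][c:1](C)[c:9](C2OCCO2)[c:8](=[O:3])[cH:2]1`. As drawn, from left to right, this step is a [4+2] cycloaddition of an alpha-oxoketene with an alkyne to a 4H-pyran-4-one. Partner A is `C[C:1](=[O:10])[C:9](=[C:8]=[O:3])C1OCCO1`, which bears C1, O3, C8, C9 and O10, and partner B is `[CH:2]#[C:4]OC`, which bears C2 and C4.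

Read the drawing slowly. In partner A, C9 carries three things: the acetyl carbon C1 with its oxygen O10, the dioxolane ring, and the ketene carbon C8 with its oxygen O3. In partner B, C4 bears a methoxy group and C2 is the terminal carbon with its hydrogen. Two bonds form, O10-C4 and C8-C2. The new ring of the product has six atoms.

The forecaster reasoned that C8 would be the most electrophilic site of partner A. It reasoned that the methoxy group on C4 would push electron density to C2, and that C2 would act as the nucleophilic end. From the structures one would expect C2 to reach toward C8 at first contact, with O10 swinging in to C4 only later. The forecaster pictured C8-C2 as the fairly advanced bond at the saddle point and O10-C4 as still long. The forecaster judged the barrier from the pairing of a very electrophilic ketene with a very nucleophilic alkyne. It reasoned that building a stabilized ring from a cumulene would ease the climb as well. The forecaster concluded that long forming bonds and a strongly downhill step should mean an early transition state.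

Now to the saddle point itself, which carries a single imaginary frequency of 270i cm-1. In that motion, C8-C2 makes up 91% of the stretching of the two forming bonds in the imaginary mode, and O10-C4 makes up 9% of the stretching of the two forming bonds in the imaginary mode. The optimised structure has C8-C2 measuring 2.07 Å at the transition state. The forecast of 2.10 Å for C8-C2 came out 0.03 Å too long, which counts as a hit. The oxygen end of the new ring shows O10-C4 measuring 2.58 Å. The forecast of 2.60 Å for O10-C4 came out 0.02 Å too long, which counts as a hit. The finished ring has C8-C2 measuring 1.45 Å at the product end of the path and O10-C4 measuring 1.34 Å.

For the next question, the charges are IAO charges and the bond orders are of Wiberg's kind, in the IAO basis, at B3LYP-D3(BJ)/def2-SVP. How far have the two new bonds come by the saddle point? The calculation has C8-C2 with a bond order of 0.34 at the transition state and O10-C4 with a bond order of 0.04. Within the old frame of partner A stand C1-C9 with a bond order of 1.16, O10-C1 with a bond order of 1.67 and C9-C8 with a bond order of 1.42. C8-C2 has made 30% of its change in bond order, and O10-C4 has made 3% of its change in bond order. On average the two forming bonds stand at 17% of their change in bond order. The blind forecast that the transition state would be early holds: this is an early transition state.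

With the geometry settled, the energy comes next. The level is ωB97M-V/def2-TZVP//B3LYP-D3(BJ)/def2-SVP in the gas phase and the energies are given in electronic energy, unless something else is named; a barrier is counted from the separated molecules. Start with the frontier orbitals, where the gap from the HOMO of partner B to the LUMO of partner A at B3LYP-D3(BJ)/def2-SVP, 5.2 eV, is smaller than the gap from the HOMO of partner A to the LUMO of partner B at B3LYP-D3(BJ)/def2-SVP, 8.2 eV. Getting the partners into shape at the saddle point has a price, and the electronic distortion energy of partner B at B3LYP-D3(BJ)/def2-SVP in the gas phase, 6.0 kcal/mol, is smaller than that of partner A, 17.0 kcal/mol. Against that stands an electronic interaction energy of -17.9 kcal/mol between the two distorted partners at the transition state at B3LYP-D3(BJ)/def2-SVP in the gas phase. The whole step comes to a reaction energy of -71.7 kcal/mol in electronic energy between the separate, relaxed molecules of the two sides at ωB97M-V/def2-TZVP//B3LYP-D3(BJ)/def2-SVP in the gas phase.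

Now the height of the climb. Keeping the structures of the saddle point and of the minima on both sides as B3LYP-D3(BJ)/def2-SVP gave them, the barrier in electronic energy above the separated molecules in the gas phase is 5.0 kcal/mol at B3LYP-D3(BJ)/def2-SVP, 9.8 kcal/mol at B3LYP/6-31G(d), 8.5 kcal/mol at B3LYP-D3(BJ)/def2-TZVP, 13.2 kcal/mol at ωB97X-D/def2-TZVP and 12.1 kcal/mol at ωB97M-V/def2-TZVP. The blind forecast of 12.0 kcal/mol for the barrier in electronic energy above the separated molecules at ωB97M-V/def2-TZVP//B3LYP-D3(BJ)/def2-SVP in the gas phase came out 0.1 kcal/mol too low, which counts as a hit.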